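In the step `CC(=O)O[C@H:5]1[CH:2]=[N:7][CH2:9]1>>CC(=O)O/[CH:5]=[CH:2]/[N:7]=[CH2:9]`, an acetoxy group sits on C5 through its single-bonded oxygen, and C5 also carries one hydrogen. The neighbour C2 bears one hydrogen and stands in a double bond to N7, while C9 is a methylene carbon joined to N7 and to C5. N7 carries no hydrogen. The reactant therefore holds a four-membered ring of three carbon atoms and one nitrogen atom, with the acetoxy group as its one substituent. C5 is the one stereocentre of the reactant, and the drawn product has none. Reactant and product are neutral isomers: the two structures contain the same atoms, and neither bears a formal charge. Setting the two drawings side by side, bond by bond, shows what has to happen. C5-C9 breaks, so the ring opens into a chain with C5 and C9 at its two ends. C5-C2 rises to a double bond. N7-C9 rises to a double bond, and C2-N7 drops to a single bond. Read from the acetoxy end, the product chain has C5 double-bonded to C2, C2 single-bonded to N7, and N7 double-bonded to C9, a methylene end. Every hydrogen stays on its carbon, and the acetoxy oxygen stays on C5. The bonds inside the acetoxy group are the same on both sides. The change is thus confined to the four atoms of the ring: one bond breaks, none forms, and three others change their order as drawn. How high is the barrier to this opening? Each number in a solvent rests on single points at the gas-phase geometries, in electronic energy at B3LYP-D3(BJ)/def2-SVP, and is set against the gas phase; the barrier is counted from the minimum at the reactant end of the path; up to 0.5 kcal/mol counts as about the same. The calculation assigns this ring opening a barrier of 27.9 kcal/mol in the gas phase. For acetonitrile, the conductor-like model raises the barrier by 0.5 kcal/mol; SMD raises it by 1.5 kcal/mol: the first counts as about the same as in the gas phase. For toluene, the conductor-like model raises the barrier by 0.3 kcal/mol; SMD raises it by 1.1 kcal/mol: the first counts as about the same as in the gas phase. In the conductor-like model the barrier comes out about the same in acetonitrile and in toluene: 0.2 kcal/mol apart. Charges are IAO charges. The labelled atoms are the carbons C5, C2 and C9 and the nitrogen N7 of the reactant's ring: at them C5-C9 breaks, C5-C2 rises to a double bond, N7-C9 rises to a double bond, and C2-N7 drops to a single bond. The labelled atoms bear about as much charge, whatever its sign, at the transition state as at the reactant end of the path. In every 100 steps computed alike whose labelled atoms bear about as much charge, signs aside, at the transition state, acetonitrile in the conductor-like model lowers the barrier in 51, raises it in 16 and leaves it about the same in 33: this step belongs to the 33 with about the same barrier; in SMD acetonitrile raises this step's barrier.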